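`CC(=O)C[S:5]C.CCC[CH2:9][Cl:6]`

What happens, bond by bond, when this sulfide meets this chloride, and how high is the climb?

Let us begin with what is drawn, since everything else starts there. S5 carries a methyl group and a methylene group, and that methylene group is bonded to the carbon of a ketone. C9 is the end carbon of an unbranched four-carbon chain, and it carries Cl6. The reaction as drawn is `CC(=O)C[S:5]C.CCC[CH2:9][Cl:6]>>CCC[CH2:9][S@+:5](C)CC(C)=O.[Cl-:6]`. S5-C9 forms and C9-Cl6 breaks; S5 then carries three carbon groups and a positive charge, and Cl6 leaves as chloride. As drawn, from left to right, this step is a bimolecular alkylation of a sulfide by an alkyl halide to a sulfonium salt.

Before we look at any numbers, it helps to ask what the structures alone suggest. A forecaster who saw no numbers tried exactly that. The forecaster reasoned that the ketone near S5 would make the sulfur a poorer nucleophile. It also reasoned that chloride would be a mediocre leaving group. Both features should push the barrier upward. The forecaster reasoned that neutral partners giving charged products would call for a late transition state. The forecaster expected no intermediate on the way. The path should then run in one stage through one transition state. The forecaster reasoned that the chloride would start to leave while the new bond was still forming; it concluded that C9-Cl6 would change before S5-C9.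

Now to the calculation, and one convention comes along with it: unless something else is named, an energy here is an electronic energy at B3LYP-D3(BJ)/ma-def2-SVP (with p functions on hydrogen) in a conductor-like polarizable continuum model of acetonitrile, and a barrier is counted from the complex of the two partners; the geometries were optimised in that medium too. Likewise, the bond orders are of Wiberg's kind, in the IAO basis and the charges are IAO charges.

Watch the atoms S5, C9 and Cl6: 24% into the stretch of the path in which the bonds change, the electronic energy at B3LYP-D3(BJ)/ma-def2-SVP (with p functions on hydrogen) in a conductor-like polarizable continuum model of acetonitrile stands at 14.0 kcal/mol above the complex of the two partners; S5-C9 is 2.75 Å long (bond order 0.13), C9-Cl6 is 2.20 Å long (0.68).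

Where does the transition state lie? The transition state comes at 50% of the stretch of the path in which the bonds change. As to its character, the blind forecast that the transition state would be late does not hold: judged by how far the bond changes have come at the transition state, 51% on average (under 40% early, over 60% late), the transition state is central; the per cent of the stretch says where it lies on the way, which is another measure.

How high is that saddle point? Computed, it comes to a 26.4 kcal/mol barrier in electronic energy above the complex of the two partners at ωB97M-V/def2-TZVP//B3LYP-D3(BJ)/ma-def2-SVP (with p functions on hydrogen) in a conductor-like polarizable continuum model of acetonitrile. Beside it stands an 18.6 kcal/mol barrier in electronic energy above the complex of the two partners at B3LYP-D3(BJ)/ma-def2-SVP (with p functions on hydrogen) in a conductor-like polarizable continuum model of acetonitrile. The blind forecast of 26.0 kcal/mol for the barrier in electronic energy above the complex of the two partners at B3LYP-D3(BJ)/ma-def2-SVP (with p functions on hydrogen) in a conductor-like polarizable continuum model of acetonitrile was 7.4 kcal/mol too high.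

The blind forecast that the path would run in one stage holds: the path has a single stage.

Do the two bonds change together or one after the other? C9-Cl6 reaches half of its change at 42% of the stretch of the path in which the bonds change, and S5-C9 reaches half of its change at 57% of that stretch. The blind forecast that C9-Cl6 would change before S5-C9 along the path has the numbers leaning in its favour: they put C9-Cl6 ahead, though not by enough on every measure for a firm call.

Now return to C9 and its two neighbours, S5 and Cl6: 97% into the stretch of the path in which the bonds change, the electronic energy at B3LYP-D3(BJ)/ma-def2-SVP (with p functions on hydrogen) in a conductor-like polarizable continuum model of acetonitrile stands at 6.6 kcal/mol above the complex of the two partners; S5-C9 is 1.98 Å long (bond order 0.87), C9-Cl6 is 2.94 Å long (0.04).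

The point at 97% of that stretch is not the path's end: its energy stands 10.7 kcal/mol above the minimum at the product end of the path. For the whole step, the calculation finds a reaction energy of -4.1 kcal/mol in electronic energy between the minima at the two ends of the path at B3LYP-D3(BJ)/ma-def2-SVP (with p functions on hydrogen) in a conductor-like polarizable continuum model of acetonitrile.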